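In the reactant `CC(=O)N(C)[CH2:8][CH2:4][S@:3](C)=[O:6]`, a two-carbon chain links an amide nitrogen to a sulfoxide sulfur: C8 is bonded to the nitrogen, and C4 is bonded to S3. The reaction as drawn is `CC(=O)N(C)[CH2:8][CH2:4][S@:3](C)=[O:6]>>CC(=O)N(C)[CH:8]=[CH2:4].C[S:3][OH:6]`. As drawn, from left to right, this step is a sulfoxide syn elimination. C8 carries C4, the nitrogen and two hydrogens, and H8 is one of these two. C4 carries C8, S3 and two hydrogens of its own. Beyond C8, the nitrogen bears a methyl group and an acetyl group, and these stay as drawn on both sides of the arrow. S3 is drawn as a stereocentre with three groups: C4, a methyl group and O6, which is doubly bonded to it in the reactant. The molecule is neutral and open-chain, with no formal charge drawn on sulfur or oxygen. One molecule enters the step and two come out of it. H8 passes from carbon to oxygen: H8-C8 breaks and H8-O6 forms. C4-S3 breaks as well, which cuts the sulfur group from the chain. C8-C4 rises to a double bond. In `[CH2:4]=[CH:8]N(C)C(C)=O` the new carbon-carbon double bond leaves C8 bearing the nitrogen and one hydrogen, and C4 a terminal methylene end. In `C[S:3][OH:6]` the new oxygen-hydrogen bond leaves O6 bearing the former H8, and S3 bearing the methyl group and O6 through a single bond. Both barriers are electronic energies in the gas phase, counted from the reactant at its lowest located minimum, on geometries from B3LYP-D3(BJ)/def2-SVP. At M06-2X/def2-TZVP this step's barrier is 40.9 kcal/mol, at ωB97M-V/def2-TZVP 42.4 kcal/mol: a move by +1.5 kcal/mol. The class's own record, 60 steps computed alike: a median move of +1.6 kcal/mol, eight of ten from +1.2 kcal/mol to +1.8 kcal/mol: this step lies inside that span. In eight of ten or more of these steps the class's median, added to the barrier at M06-2X/def2-TZVP, gave the barrier at ωB97M-V/def2-TZVP to within 0.4 kcal/mol: on a next step of the class computed alike allow for that much. For this step too the sum came within the allowance: 42.5 kcal/mol, 0.1 kcal/mol from its barrier at ωB97M-V/def2-TZVP; taken as it is, the barrier at M06-2X/def2-TZVP misses that at ωB97M-V/def2-TZVP by 1.5 kcal/mol; this step is one of the 60 steps counted.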